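I start with the bonds, and I read them off the drawn step: `CC[C:2](C(=[OH+])/[CH:7]=[CH:8]/CC)=[CH2:1]>>CC[C+:2]1C(O)=[CH:7][C@H:8](CC)[CH2:1]1`. C1-C8 is the one new bond. It joins the methylene end C1 to C8, the alkene carbon that carries an ethyl group. The drawing shows no atom leaving. C1-C2 drops to a single bond. C7-C8 drops to a single bond.

I check the connectivity. The reactant has no ring. The carbon bearing the oxygen stands between C2 and C7, and C1 and C8 are the two outer ends of that chain of five carbons, so joining the ends closes a ring. The product holds a five-membered ring.

Now I follow the formal charge. In the reactant the plus stands on the oxygen, which carries one hydrogen. In the product that oxygen is a hydroxyl group on the ring, and the plus stands on C2, which keeps its ethyl group. C7 now has a double bond to the carbon bearing the oxygen. C8 is drawn as a stereocentre with its ethyl group.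

The step drawn here, read from left to right, is a Nazarov cyclisation.

What is still open? How high is the saddle point? From which starting point do I count it? How far does the number move when the method changes on the same geometries? Where does the step end?

I need a convention before I can give any energy. Energies are given in electronic energy at ωB97M-V/def2-TZVP//B3LYP-D3(BJ)/def2-SVP in the gas phase, unless something else is named, and a barrier is counted from the reactant at its lowest located minimum.

I go to the height of the saddle point. The step carries a barrier of 16.7 kcal/mol in electronic energy above the reactant at its lowest located minimum at ωB97M-V/def2-TZVP//B3LYP-D3(BJ)/def2-SVP in the gas phase.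

That is one starting point. The minimum at the reactant end of the path is a starting point of its own. From that minimum I have a barrier of 15.1 kcal/mol in electronic energy above the minimum at the reactant end of the path at ωB97M-V/def2-TZVP//B3LYP-D3(BJ)/def2-SVP in the gas phase.

Now the level of theory. I keep the structures and change the method for the energy. On the geometries optimised at B3LYP-D3(BJ)/def2-SVP, the saddle point's and those of the minima on both sides, the barrier in electronic energy above the reactant at its lowest located minimum in the gas phase comes to 18.1 kcal/mol at B3LYP-D3(BJ)/def2-SVP, 16.8 kcal/mol at M06-2X/6-311+G(d,p), 14.7 kcal/mol at PBE0-D3(BJ)/def2-TZVP, 16.8 kcal/mol at ωB97X-D/6-311+G(d,p) and 16.7 kcal/mol at ωB97M-V/def2-TZVP.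

I hold each of these against the level of the geometry, one at a time. For the first comparison, in electronic energy in the gas phase, the change from B3LYP-D3(BJ)/def2-SVP to M06-2X/6-311+G(d,p)//B3LYP-D3(BJ)/def2-SVP lowers the barrier, counted from the reactant at its lowest located minimum, by 1.3 kcal/mol. Next, in electronic energy in the gas phase, the change from B3LYP-D3(BJ)/def2-SVP to PBE0-D3(BJ)/def2-TZVP//B3LYP-D3(BJ)/def2-SVP lowers the barrier, counted from the reactant at its lowest located minimum, by 3.4 kcal/mol. Then, in electronic energy in the gas phase, the change from B3LYP-D3(BJ)/def2-SVP to ωB97X-D/6-311+G(d,p)//B3LYP-D3(BJ)/def2-SVP lowers the barrier, counted from the reactant at its lowest located minimum, by 1.3 kcal/mol.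

I turn to the end of the path. The step has a reaction energy of -8.8 kcal/mol in electronic energy between the minima at the two ends of the path at ωB97M-V/def2-TZVP//B3LYP-D3(BJ)/def2-SVP in the gas phase. The path has a reaction energy of -7.2 kcal/mol in electronic energy between the minima at the two ends of the path at B3LYP-D3(BJ)/def2-SVP in the gas phase.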